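`C=C=[CH:4]/[CH:9]=[N:6]/N`

The bond to be made, C4-N6, and the bond to be broken, C9-C4, stand in the labelled reaction `C=C=[CH:4]/[CH:9]=[N:6]/N>>[H]/[C-:9]=[N+:6](\N)[CH:4]=C=C`. A carbon-nitrogen bond forms and a carbon-carbon bond breaks: this step and the other members of its class, steps that start from one molecule, taken from two public data sets and computed anew, share this pattern of bonds. Of a structure only the changing bonds, and which of them have an atom in common, decide on membership; 10 non-hydrogen atoms is the largest member's size. The reactant is an open chain of six non-hydrogen atoms, the hydrazone of buta-2,3-dienal. A terminal methylene carbon is double-bonded to the central carbon of an allene unit, and that central carbon is double-bonded in turn to C4. C4 carries one hydrogen and a single bond to C9. C9 carries one hydrogen and a double bond to N6, and N6 carries a single bond to an amino group. All atoms of the reactant are neutral as drawn. The two changing bonds share C4, which changes partner: the allenyl group is attached to carbon in the reactant and to nitrogen in the product. In the product C4-N6 is the new bond, and N6 now bears C4, the amino group and the double bond to C9, with a formal positive charge. C9 now bears its hydrogen and that double bond alone, with a formal negative charge. Counted from the minimum at the reactant end of the path: electronic energies, gas phase, geometries from B3LYP-D3(BJ)/def2-SVP throughout. Between B3LYP/def2-SVP and B3LYP-D3(BJ)/def2-SVP this step's barrier moves by -0.5 kcal/mol: from 84.1 kcal/mol to 83.6 kcal/mol. Over 297 steps of the class, computed alike, that change has a median of -0.3 kcal/mol; its middle eight tenths run from -1.0 kcal/mol to +0.4 kcal/mol: this step lies inside that span. In the median the class hardly moves, by -0.3 kcal/mol: what matters is the allowance; for a next step computed alike expect the barrier at B3LYP-D3(BJ)/def2-SVP within 0.7 kcal/mol of its barrier at B3LYP/def2-SVP plus the class's median: the sum lay that near in eight of ten or more of the steps counted. 0.5 kcal/mol is this step's miss with nothing added, 0.2 kcal/mol its miss with the median added (84.1 kcal/mol gives 83.8 kcal/mol, against 83.6 kcal/mol at B3LYP-D3(BJ)/def2-SVP); the second is within the allowance. This step belongs to the 297 steps counted.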